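`CCOC(=O)[C:1]1=[CH:2][CH:5]=[CH:9][C:6](C)(C)[S:4]1`

The six-membered ring of the reactant holds one sulfur, S4. Two methyl groups sit on C6, the saturated ring carbon, and S4 is bonded to C6 on one side and to C1 on the other. C1 carries the ethyl ester group and is drawn double to C2, and a second ring double bond joins C5 and C9.

The reaction as drawn is `CCOC(=O)[C:1]1=[CH:2][CH:5]=[CH:9][C:6](C)(C)[S:4]1>>CCOC(=O)[C:1](/[CH:2]=[CH:5]\[CH:9]=[C:6](C)C)=[S:4]`.

The bond drawn to break is S4-C6. In the drawing, S4-C1 rises to a double bond, C5-C2 rises to a double bond and C6-C9 rises to a double bond, while C2-C1 drops to a single bond and C9-C5 drops to a single bond.

As drawn, from left to right, this step is a six-electron ring opening of a 2H-thiopyran, in which the bond from sulfur to the saturated ring carbon breaks, to an open-chain thiocarbonyl compound with a cis middle double bond.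

What should the substituents do to the energy of this opening? The forecaster reasoned that the two methyl groups would weaken the breaking bond and stabilise the open form. It expected the ester group to delocalise the new thiocarbonyl and to stabilise both the transition state and the product. These effects should ease the barrier and push the reaction energy toward the open form. Yet the forecaster argued that the new carbon-sulfur double bond would carry a weak pi bond. It reasoned that the ring would keep a strong sigma bond, and that the open form would be the less stable partner. The forecaster concluded that the opening would be uphill and that the methyl groups and the ester group would ease the barrier.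

How high is the saddle point? What follows is electronic energy at ωB97M-V/def2-TZVP on geometries from B3LYP-D3(BJ)/def2-SVP in the gas phase, with each barrier counted from the reactant at its lowest located minimum, wherever nothing else is named. The climb comes out as a barrier of 34.3 kcal/mol at ωB97M-V/def2-TZVP//B3LYP-D3(BJ)/def2-SVP in the gas phase, in electronic energy, above the reactant at its lowest located minimum. The blind forecast of 23.0 kcal/mol for the barrier in electronic energy above the reactant at its lowest located minimum at ωB97M-V/def2-TZVP//B3LYP-D3(BJ)/def2-SVP in the gas phase came out 11.3 kcal/mol too low.

What happens to that figure when the kind of energy is varied? Zero-point energy is the vibrational energy a molecule retains even in its lowest vibrational state. Counted with that term, the saddle point has a barrier of 32.9 kcal/mol at ωB97M-V/def2-TZVP//B3LYP-D3(BJ)/def2-SVP in the gas phase, in electronic energy with zero-point energy, above the reactant at its lowest located minimum. Enthalpy brings a barrier of 33.0 kcal/mol at ωB97M-V/def2-TZVP//B3LYP-D3(BJ)/def2-SVP in the gas phase, in enthalpy, above the reactant at its lowest located minimum. The harmonic free energy comes to a barrier of 32.3 kcal/mol at ωB97M-V/def2-TZVP//B3LYP-D3(BJ)/def2-SVP in the gas phase, in free energy (harmonic, 1 atm), above the reactant at its lowest located minimum. With low modes after Grimme, the saddle point has a barrier of 32.5 kcal/mol at ωB97M-V/def2-TZVP//B3LYP-D3(BJ)/def2-SVP in the gas phase, in free energy (low modes after Grimme, 1 atm), above the reactant at its lowest located minimum. The standard state comes next, and the harmonic treatment there has a barrier of 32.3 kcal/mol at ωB97M-V/def2-TZVP//B3LYP-D3(BJ)/def2-SVP in the gas phase, in free energy (harmonic, 1 M), above the reactant at its lowest located minimum. The Grimme treatment under that same state has a barrier of 32.5 kcal/mol at ωB97M-V/def2-TZVP//B3LYP-D3(BJ)/def2-SVP in the gas phase, in free energy (low modes after Grimme, 1 M), above the reactant at its lowest located minimum.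

Where does the step lead? The path ends at a reaction energy of 27.6 kcal/mol at ωB97M-V/def2-TZVP//B3LYP-D3(BJ)/def2-SVP in the gas phase, in electronic energy, between the minima at the two ends of the path. The same path carries a reaction energy of 21.6 kcal/mol at B3LYP-D3(BJ)/def2-SVP in the gas phase, in electronic energy, between the minima at the two ends of the path. The calculation also reports a reaction energy of 23.8 kcal/mol at ωB97M-V/def2-TZVP//B3LYP-D3(BJ)/def2-SVP in the gas phase, in electronic energy, between the reactant and the product, each at its lowest located minimum. The blind forecast of 5.0 kcal/mol for the reaction energy in electronic energy between the reactant and the product, each at its lowest located minimum at ωB97M-V/def2-TZVP//B3LYP-D3(BJ)/def2-SVP in the gas phase came out 18.8 kcal/mol too low.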